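Take a look at the reactant, `Fc1cc[c:1]([N+:9]#[C-:6])cc1`. You have a benzene ring, six carbons, with a fluorine on one of them. On the ring carbon opposite the fluorine, C1, stands an isocyano group: N9 is bonded to C1 and joined by a triple bond to the terminal carbon C6. Now the product, `Fc1cc[c:1]([C:6]#[N:9])cc1`. Here C1 carries a cyano group: C6 is bonded to C1 and joined by a triple bond to N9.

What has to happen, then? Count the atoms and you find the same set in both drawings, so nothing enters or leaves, and one molecule rearranges on its own. The ring, the fluorine and the link between C6 and N9 appear on both sides. What differs is the attachment to C1. Two bonds are involved: C1-C6 forms and C1-N9 breaks. The group keeps its two atoms and turns end for end on the ring.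

That leaves three questions for you. How high is the barrier? Where along the path does the transition state lie? And do the two bonds change together or one after the other?

We need two conventions for the walk. Unless something else is named, an energy here is an electronic energy at B3LYP-D3(BJ)/def2-SVP in the gas phase, and a barrier is counted from the minimum at the reactant end of the path. Also, the bond orders are of Wiberg's kind, in the IAO basis.

Let us set out from the reactant end. At each stop, keep your eye on C1 and the two atoms of the group: two lengths and two bond orders tell you where the molecule stands. 2% into the stretch of the path in which the bonds change, the electronic energy at B3LYP-D3(BJ)/def2-SVP in the gas phase stands at 19.6 kcal/mol above the minimum at the reactant end of the path; C1-C6 is 2.28 Å long (bond order 0.05), C1-N9 is 1.42 Å long (0.97).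

Where is the top of the path? The transition state lies at 64% of the stretch of the path in which the bonds change, and judged by how far the bond changes have come, the transition state is late.

How high is that top? The calculation gives a barrier of 41.9 kcal/mol in electronic energy above the minimum at the reactant end of the path at B3LYP-D3(BJ)/def2-SVP in the gas phase. Beside it stands a barrier of 37.0 kcal/mol in electronic energy above the minimum at the reactant end of the path at ωB97M-V/def2-TZVP//B3LYP-D3(BJ)/def2-SVP in the gas phase.

Now for the third question, the one about the two bonds. Do they go through separate stages? Along the path the bonds change in one stage. To place each bond on the path, take the point where it has covered the middle of its own change. C1-C6 reaches half of its change at 53% of the stretch of the path in which the bonds change, and C1-N9 reaches half of its change at 57% of that stretch.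

One more stop remains, past the top and on the way to the product end. Look again at the same two lengths and the same two bond orders around the ring carbon. 75% into the stretch of the path in which the bonds change, the electronic energy at B3LYP-D3(BJ)/def2-SVP in the gas phase stands at 40.0 kcal/mol above the minimum at the reactant end of the path; C1-C6 is 1.58 Å long (bond order 0.82), C1-N9 is 1.93 Å long (0.28).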